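What could the forecaster see, and what could it not? It saw the structures, the bonds that change, the level of theory and the medium; it saw no number from the calculation. This is what lay in front of it: `COC(OC)[CH2:2][C:1](C)(C)[S@:6](C)=[O:3]>>COC(OC)[CH:2]=[C:1](C)C.C[S:6][OH:3]`. As drawn, from left to right, this step is a sulfoxide syn elimination.

Reading the drawing, C1 carries two methyl groups and S6, and S6 carries a methyl group and O3. C2 stands next to C1 and holds H2, and its other neighbour is a carbon bearing two methoxy groups. One bond forms, H2-O3, and two break, H2-C2 and C1-S6. C2-C1 rises to a double bond in the drawn product, S6-O3 drops to a single bond, and the sulfur leaves with O3 and H2 as a separate small molecule.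

What must one know to judge such a step? Three things: how high the barrier is, how long the changing bonds are at the top, and where the top lies along the path.

The forecaster pictured O3 reaching back to H2 on C2 as C1-S6 lengthened. It reasoned that the two methyl groups on C1 would leave C1-S6 weak. It thought the trisubstituted alkene would lower the product side and pull the barrier down. The forecaster argued that the two oxygens near C2 would make H2 a little more acidic and help the transfer. It judged that the sulfoxide oxygen would be a reasonably basic acceptor for H2. The forecaster expected these features to make the step comparatively easy and guessed a barrier accordingly. The forecaster assumed a roughly symmetric motion of H2 and a well-stretched C1-S6 at the top. It guessed one length for H2-C2 and one for H2-O3. It expected the transition state to be central on the overall coordinate.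

Now the test, one question at a time. How long is the breaking carbon-hydrogen bond at the top? In the calculation the carbon end of the transfer shows H2-C2 measuring 1.10 Å at the reactant end of the path and then H2-C2 measuring 1.34 Å at the transition state. The forecast of 1.35 Å for H2-C2 turned out 0.01 Å too long, which counts as a hit.

What of the oxygen end? Here come H2-O3 measuring 0.98 Å at the product end of the path and H2-O3 measuring 1.27 Å at the transition state. The forecast of 1.25 Å for H2-O3 turned out 0.02 Å too short, which counts as a hit.

And the bond to sulfur? Computed values are C1-S6 measuring 1.91 Å at the reactant end of the path and then C1-S6 measuring 2.50 Å at the transition state.

A common scale is needed next: by bond order is meant the Wiberg bond order in the IAO basis, by charge the IAO charge, at B3LYP-D3(BJ)/def2-SVP. What do the changing bonds carry at the top? The bond orders run to H2-C2 with a bond order of 0.47 at the transition state, H2-O3 with a bond order of 0.41 and C1-S6 with a bond order of 0.35. Beside them stands C2-C1 with a bond order of 1.33.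

How much of each change is done by then? H2-C2 has made 51% of its change in bond order, and H2-O3 has made 49% of its change in bond order. C1-S6 has made 56% of its change in bond order. On average the three forming and breaking bonds stand at 52% of their change in bond order. The blind forecast that the transition state would be central holds: the saddle point is central.

And over the whole path? Along the path H2-C2 and H2-O3 change together, and the path has a single stage.

Does the sulfur-oxygen pair keep its charges on the way up? S6 shows a charge of 0.99 e on S6 at the reactant end of the path and then a charge of 0.57 e on S6 at the transition state. O3 shows a charge of -0.88 e on O3 at the reactant end of the path and then a charge of -0.70 e on O3 at the transition state.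

The energies remain to be asked for. Unless the sentence names something else, read every energy as electronic energy at ωB97M-V/def2-TZVP on geometries from B3LYP-D3(BJ)/def2-SVP in the gas phase and every barrier as measured from the minimum at the reactant end of the path. What separates the two ends? The balance comes out as a reaction energy of 9.2 kcal/mol at ωB97M-V/def2-TZVP//B3LYP-D3(BJ)/def2-SVP in the gas phase, in electronic energy, between the minima at the two ends of the path.

How high is the top? The climb comes out as a 32.7 kcal/mol barrier at ωB97M-V/def2-TZVP//B3LYP-D3(BJ)/def2-SVP in the gas phase, in electronic energy, above the minimum at the reactant end of the path. The blind forecast of 27.0 kcal/mol for the barrier in electronic energy above the minimum at the reactant end of the path at ωB97M-V/def2-TZVP//B3LYP-D3(BJ)/def2-SVP in the gas phase turned out 5.7 kcal/mol too low.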